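I look at what sits on the reacting atoms in `Clc1ccccc1[N:4]=[N+:8]=[N-:1].C[C:9](C=O)=[CH2:2]>>C[C@:9]1(C=O)[N:1]=[N:8][N:4](c2ccccc2Cl)[CH2:2]1`. N4 carries an aryl ring with a chlorine ortho to it. N8 stands in the middle of the azide chain and bears the formal plus charge. N1 is the terminal nitrogen, with the formal minus charge and no substituent. On the other partner, C9 carries a methyl group and a formyl group. C2 is a bare methylene end, double-bonded to C9.

As drawn, from left to right, this step is a 1,3-dipolar cycloaddition of an azide to an alkene.

I read the bonds next. N4-C2 is a new bond. N1-C9 is a new bond. Two bonds form, and N1, N8, N4, C2 and C9 close a ring of five atoms. C2-C9 drops to a single bond. N4-N8 drops to a single bond too.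

What should all this cost? I start from a forecast made on the structures alone. The forecaster reasoned that an azide would be adding to an activated alkene. It expected the substitution at C9 to raise the barrier a bit. The forecaster reasoned that two sigma bonds gained for two pi bonds should pay out strongly. It expected the closing ring, the quaternary centre and the lost conjugation to take part of that gain back.

Now I need real numbers. Energies are given in electronic energy at ωB97M-V/def2-TZVP//B3LYP-D3(BJ)/def2-SVP in the gas phase and a barrier is counted from the separated molecules, unless something else is named. I begin with the bare climb. The calculation puts this step at a 17.6 kcal/mol barrier at ωB97M-V/def2-TZVP//B3LYP-D3(BJ)/def2-SVP in the gas phase, in electronic energy, above the separated molecules. The blind forecast of 17.0 kcal/mol for the barrier in electronic energy above the separated molecules at ωB97M-V/def2-TZVP//B3LYP-D3(BJ)/def2-SVP in the gas phase came out 0.6 kcal/mol too low, which counts as a hit.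

Next I add the vibrational terms, one at a time. With zero-point energy in, I read an 18.5 kcal/mol barrier at ωB97M-V/def2-TZVP//B3LYP-D3(BJ)/def2-SVP in the gas phase, in electronic energy with zero-point energy, above the separated molecules. Enthalpy comes next, with an 18.1 kcal/mol barrier at ωB97M-V/def2-TZVP//B3LYP-D3(BJ)/def2-SVP in the gas phase, in enthalpy, above the separated molecules. Then free energy enters, and the step stands at a 31.7 kcal/mol barrier at ωB97M-V/def2-TZVP//B3LYP-D3(BJ)/def2-SVP in the gas phase, in free energy (harmonic, 1 atm), above the separated molecules. The low modes get their own treatment in a 32.4 kcal/mol barrier at ωB97M-V/def2-TZVP//B3LYP-D3(BJ)/def2-SVP in the gas phase, in free energy (low modes after Grimme, 1 atm), above the separated molecules.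

One choice remains. A standard state says at which pressure or concentration each molecule is counted: a gas at a fixed pressure, a dissolved species at a fixed molarity. On the molar footing, the harmonic count comes to a 29.8 kcal/mol barrier at ωB97M-V/def2-TZVP//B3LYP-D3(BJ)/def2-SVP in the gas phase, in free energy (harmonic, 1 M), above the separated molecules. With the low modes treated after Grimme, I get a 30.5 kcal/mol barrier at ωB97M-V/def2-TZVP//B3LYP-D3(BJ)/def2-SVP in the gas phase, in free energy (low modes after Grimme, 1 M), above the separated molecules.

So far every count began at the separated molecules. The two partners can also meet in a complex, and that minimum at the reactant end of the path is a zero of its own. From that complex I find a 19.7 kcal/mol barrier at ωB97M-V/def2-TZVP//B3LYP-D3(BJ)/def2-SVP in the gas phase, in electronic energy, above the complex of the two partners. Its free-energy counterpart is a 22.8 kcal/mol barrier at ωB97M-V/def2-TZVP//B3LYP-D3(BJ)/def2-SVP in the gas phase, in free energy (harmonic, 1 atm), above the complex of the two partners. Now the gap between the two zeros. Counted from the complex of the two partners the barrier in electronic energy at B3LYP-D3(BJ)/def2-SVP in the gas phase is 4.2 kcal/mol higher than counted from the separated molecules. The depth of the complex is no sharp number here: in a double-zeta basis close partners borrow each other's basis functions, and that lowers both the complex and the transition state by a few kcal/mol against the separated molecules.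

Now the far end of the step, the closed ring. The step has a reaction energy of -28.4 kcal/mol at ωB97M-V/def2-TZVP//B3LYP-D3(BJ)/def2-SVP in the gas phase, in electronic energy, between the separate, relaxed molecules of the two sides. As for the energy of the whole step, the blind forecast of -28.0 kcal/mol for the reaction energy in electronic energy between the separate, relaxed molecules of the two sides at ωB97M-V/def2-TZVP//B3LYP-D3(BJ)/def2-SVP in the gas phase came out 0.4 kcal/mol too high, which counts as a hit. The path has a reaction energy of -24.6 kcal/mol at ωB97M-V/def2-TZVP//B3LYP-D3(BJ)/def2-SVP in the gas phase, in electronic energy, between the minima at the two ends of the path. The same path shows a reaction energy of -16.9 kcal/mol at B3LYP-D3(BJ)/def2-SVP in the gas phase, in electronic energy, between the minima at the two ends of the path.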